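Which bonds have to be made and broken is read off the drawn reaction, `C1CC1[N+:6]([CH-:9][CH:8]=[CH2:5])=[CH2:2]>>C1CC1[N:6]1[CH:9]=[CH:8][CH2:5][CH2:2]1`. As drawn, from left to right, this step is a 1,5-electrocyclisation of a C-vinyl azomethine ylide. C2-C5 is the new bond on the product side, and as drawn no bond is gone. N6-C2 drops to a single bond, C8-C5 drops to a single bond, and C9-C8 rises to a double bond. The reactant, `[CH2:5]=[CH:8][CH-:9][N+:6](=[CH2:2])C1CC1`, is an open-chain species with two formal charges, positive on N6 and negative on C9. N6 also bears a cyclopropyl group. C2 is a terminal methylene carbon, and C5 is the terminal methylene carbon of the vinyl group on C9. The product, `[CH:8]1=[CH:9][N:6](C2CC2)[CH2:2][CH2:5]1`, is a neutral five-membered ring of N6, C9, C8, C5 and C2. In this ring C9 and C8 are the alkene carbons, and C5 and C2 are adjacent methylene carbons. The geometries, the harmonic frequencies and the energies all come from one level, B3LYP-D3(BJ)/def2-SVP in the gas phase; throughout this class one molecule becomes another; both reaction energies are differences between the reactant and the product, each at its lowest located minimum, product side less reactant side. For this step the calculation gives a reaction energy of -38.5 kcal/mol in electronic energy and of -36.6 kcal/mol with zero-point energy: its correction is +1.9 kcal/mol. Zero-point energy is what vibrations hold even at absolute zero; no molecule is gained or lost here, so the correction reflects stiffer or softer vibrations, not more or fewer of them. Whatever the class, over 14,077 computed steps in which one molecule becomes another, the largest with 26 non-hydrogen atoms, the corrections have their median at 0.0 kcal/mol; -0.9 kcal/mol to +1.8 kcal/mol holds four in five; so a step of no known class is estimated by its electronic reaction energy unchanged, with 1.8 kcal/mol as the margin. Counting this class alone, 124 steps give a median correction of +2.1 kcal/mol, four in five between +1.8 kcal/mol and +2.5 kcal/mol; this step's own correction lies inside that range. With the class known, add 2.1 kcal/mol to a further step's electronic reaction energy to get the one with zero-point energy, with a margin of 0.4 kcal/mol, that range's farthest reach from its median; such a margin covers the correction alone and says nothing of how accurate either reaction energy is. Worked on this step, the rule by the count of molecules keeps -38.5 kcal/mol; computed: -36.6 kcal/mol; 1.9 kcal/mol apart, outside the count's margin of 1.8 kcal/mol. The class's rule on this step: -38.5 kcal/mol plus 2.1 kcal/mol gives -36.4 kcal/mol, 0.2 kcal/mol from the computed -36.6 kcal/mol, inside the class's margin of 0.4 kcal/mol; of the two the class's rule lands nearer.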